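In the step `COC(=O)C[C-:5]([N+:2]#[C:8]C)[CH:3]=[C:7](C)[CH3:4]>>COC(=O)C[C:5](/[N:2]=[CH:8]/C)=[CH:3]/[C:7](C)=[CH2:4]`, where between reactant and product does the transition state lie, and how high is the barrier to it?

The step drawn here, read from left to right, is a [1,6] shift of hydrogen from a methyl group, cis to the dipole on the far carbon of the vinyl group, to the nitrile carbon of a C-vinyl nitrile ylide, giving a 2-azatriene.

The drawing settles what has to move. C5 bears the formal negative charge and is bonded to N2, which bears the formal positive charge and is triply bonded to C8. C8 carries a methyl group. C5 carries a methylene group linked to the ester group, and it also carries the vinyl unit C3=C7. C7 holds two methyl groups, and C4 is the carbon of one of them. H4 sits on C4, and it has to reach C8: H4-C8 forms and H4-C4 breaks. In the product, C4-C7 rises to a double bond, C3-C5 rises to a double bond, C7-C3 drops to a single bond and N2-C8 drops to a double bond.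

How long are the two bonds to H4 at the saddle point? The optimised structure has lengths of 1.43 Å for H4-C8 and 1.31 Å for H4-C4 at the transition state. For scale, the calculation has H4-C4 measuring 1.11 Å at the reactant end of the path and H4-C8 measuring 1.11 Å at the product end of the path.

Has one of these bonds come further than the other? For this question, bond orders are Wiberg bond orders in the IAO basis and charges are IAO charges, at B3LYP-D3(BJ)/def2-SVP. H4-C4 has made 44% of its change in bond order at the transition state, and H4-C8 has made 43% of its change in bond order. At the transition state, H4-C4 and H4-C8 are about equally far along, with a synchronicity of 0.99 at the transition state.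

What of the chain between C4 and C5? It shows C4-C7 with a bond order of 1.25 at the transition state, C3-C5 with a bond order of 1.28 and C7-C3 with a bond order of 1.52. Next to the chain stands N2-C5 with a bond order of 1.39.

What charge does H4 carry on its way? The calculation has H4 with a charge of 0.13 e at the reactant end of the path and H4 with a charge of 0.13 e at the transition state.

Where, then, does this structure lie? On average the two forming and breaking bonds stand at 44% of their change in bond order. This is a central transition state, and along the path the bonds change in one stage.

How high is it? For the energies, unless something else is named, barriers are counted from the reactant at its lowest located minimum and given in electronic energy, in the gas phase, at ωB97M-V/def2-TZVP//B3LYP-D3(BJ)/def2-SVP. The climb to the saddle point comes out as a barrier of 14.4 kcal/mol at ωB97M-V/def2-TZVP//B3LYP-D3(BJ)/def2-SVP in the gas phase, in electronic energy, above the reactant at its lowest located minimum. The step ends with a reaction energy of -26.7 kcal/mol at ωB97M-V/def2-TZVP//B3LYP-D3(BJ)/def2-SVP in the gas phase, in electronic energy, between the reactant and the product, each at its lowest located minimum.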